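A: On seeing `CNC(=O)NC` go to `CN=C=O`, `[H][H]` and `C=N`, the forecaster pictured one cyclic step. The labelled reaction is `C[NH:7][C:5](=O)[NH:3][CH3:8]>>C[N:7]=[C:5]=O.[H][H].[NH:3]=[CH2:8]`.

B: Which atoms take part?

A: H7, N7, C5, N3, C8 and H8, a ring of six atoms at the transition state. As drawn, N7-H7 breaks, C8-H8 breaks, C5-N3 breaks, and H7-H8 forms. N7-C5 rises to a double bond, and N3-C8 rises to a double bond as well.

B: What did the forecaster make of the cost?

A: The forecaster reasoned that the two hydrogens would have to come close while each is still partly attached to its heavy atom. It reasoned that overlap around the ring would be poor, since the new bond between the hydrogens would be short against the heavy-atom separations. The forecaster thought that the urea's own stabilisation would be given up before the new pi bonds could pay for it. The nitrogen lone pairs were expected to help somewhat. The barrier was expected to lie well above those of ordinary hydrogen transfers.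

B: And the geometry?

A: The forecaster argued that the strong, short bond of the product dihydrogen should push the transition state past the midpoint, but the appeal to strength was mistaken, since a strong bond in the product by itself favours an earlier transition state. C8-H8 was expected to be stretched well beyond a normal length, and H7-H8 was expected to be already close to its final value.

B: Then the calculation. What is the convention for energies?

A: For the energies, barriers are counted from the minimum at the reactant end of the path; unless something else is named they are given in electronic energy, in the gas phase, at ωB97M-V/def2-TZVP//B3LYP-D3(BJ)/def2-SVP. The climb comes out as an 82.2 kcal/mol barrier in electronic energy above the minimum at the reactant end of the path at ωB97M-V/def2-TZVP//B3LYP-D3(BJ)/def2-SVP in the gas phase. The blind forecast of 82.0 kcal/mol for the barrier in electronic energy above the minimum at the reactant end of the path at ωB97M-V/def2-TZVP//B3LYP-D3(BJ)/def2-SVP in the gas phase came out 0.2 kcal/mol too low, which counts as a hit.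

B: Where does the path end?

A: The calculation finds a reaction energy in electronic energy between the minima at the two ends of the path at ωB97M-V/def2-TZVP//B3LYP-D3(BJ)/def2-SVP in the gas phase that comes to 54.3 kcal/mol.

B: Now the hydrogens. How close are they at the saddle point?

A: The optimised structure has H7-H8 measuring 0.89 Å at the transition state, against H7-H8 measuring 0.76 Å at the product end of the path. On that distance, the blind forecast of 0.98 Å for H7-H8 at the transition state came out 0.09 Å too long, which counts as a hit.

B: And the bond from the methyl carbon?

A: It starts as C8-H8 measuring 1.11 Å at the reactant end of the path, and the saddle point shows C8-H8 measuring 2.02 Å at the transition state. The forecast of 1.48 Å for C8-H8 came out 0.54 Å too short.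

B: What about the other two breaking bonds?

A: The same structure has N7-H7 measuring 1.59 Å and C5-N3 measuring 1.51 Å.

B: How far along is each bond by bond order?

A: A word on definitions: charges are IAO charges and bond orders are Wiberg bond orders in the IAO basis, at B3LYP-D3(BJ)/def2-SVP. By that count, C8-H8 has made 83% of its change in bond order at the transition state, and N7-H7 has made 71% of its change in bond order. Next, H7-H8 has made 67% of its change in bond order, while C5-N3 has made 26% of its change in bond order. On average the four forming and breaking bonds stand at 62% of their change in bond order.

B: So where does the transition state sit on the path?

A: The blind forecast that the transition state would be late holds: this is a late transition state.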